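How high is the barrier of `[NH:8]=[CH2:7].C=[C:3](C)[CH:9](NC)[NH2:6]>>[H]/[N:6]=[CH:9]/NC.C=[C:3](C)[CH2:7][NH2:8]`, and how does its transition state look?

The forecaster pictured a six-centre group transfer from the start: a carbon group and a hydrogen would change places between two nitrogen-bearing fragments.

Let us read the drawing slowly before going on. Partner A is `C=[C:3](C)[CH:9]([NH2:6])NC`, which bears C3, H6, N6 and C9, and partner B is `[CH2:7]=[NH:8]`, which bears C7 and N8. C7-C3 and N8-H6 form, and C3-C9 and H6-N6 break. C9-N6 rises to a double bond, and C7-N8 drops to a single bond. The reacting atoms form a ring of six atoms, running C3, C9, N6, H6, N8, C7.

Now back to the reasoning from the structures. The forecaster reasoned that moving a carbon through such a ring should be more demanding than moving a hydrogen, because the carbon would have to be partly bonded to C9 and C7 at once, at long distances and with poor overlap. It reasoned that the barrier should stand above those of ordinary ene reactions. The forecaster expected some help from the groups: the alkene at C3 should stabilise the partly bonded carbon, and the methylamino group on C9 should donate into the developing double bond. It reasoned that this donation would lower the barrier. The forecaster argued that the same types of bond were exchanged on both sides and that the step would be only mildly exothermic; it concluded that the transition state should be central. It concluded that the two carbon-carbon distances should be alike, with the breaking one a little shorter than the forming one.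

Let us turn to the calculation, one question at a time. The saddle point carries a single imaginary frequency of 541i cm-1, and the path has a single stage.

Take the new carbon-carbon bond. It ends at C7-C3 at 1.52 Å at the product end of the path, and the saddle point has C7-C3 at 2.19 Å at the transition state. The forecast of 2.20 Å for C7-C3 is 0.01 Å longer than the calculated value and counts as a hit.

The bond being broken starts from C3-C9 at 1.53 Å at the reactant end of the path and stands at C3-C9 at 2.34 Å at the transition state. The forecast of 2.15 Å for C3-C9 is 0.19 Å shorter than the calculated value. The guess that the breaking carbon-carbon bond would be a little shorter than the forming one does not hold: the breaking bond is the longer.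

At the hydrogen, the optimised structure has H6-N6 at 1.09 Å and N8-H6 at 1.58 Å.

Next comes the height of the climb, and one convention belongs here. The level is ωB97M-V/def2-TZVP//B3LYP-D3(BJ)/def2-SVP in the gas phase and the energies are given in electronic energy, unless something else is named; a barrier is counted from the separated molecules. Across the whole step, the calculation gives a -14.4 kcal/mol reaction energy in electronic energy between the separate, relaxed molecules of the two sides at ωB97M-V/def2-TZVP//B3LYP-D3(BJ)/def2-SVP in the gas phase. The barrier in electronic energy above the separated molecules in the gas phase, always with the saddle point and the minima on both sides as optimised at B3LYP-D3(BJ)/def2-SVP, comes to 48.0 kcal/mol at B3LYP-D3(BJ)/def2-SVP, 60.2 kcal/mol at M06-2X/def2-TZVP and 62.1 kcal/mol at ωB97M-V/def2-TZVP. The blind forecast of 37.0 kcal/mol for the barrier in electronic energy above the separated molecules at ωB97M-V/def2-TZVP//B3LYP-D3(BJ)/def2-SVP in the gas phase lies 25.1 kcal/mol under the calculated value.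

What does the climb pay for? Each partner has to reach its saddle-point shape, and the electronic distortion energy of partner B at B3LYP-D3(BJ)/def2-SVP in the gas phase, 6.2 kcal/mol, is smaller than that of partner A, 64.7 kcal/mol. Against that stands an electronic interaction energy of -23.0 kcal/mol between the two distorted partners at the transition state at B3LYP-D3(BJ)/def2-SVP in the gas phase.

The frontier orbitals come next: the gap from the HOMO of partner A to the LUMO of partner B at B3LYP-D3(BJ)/def2-SVP, 5.2 eV, is smaller than the gap from the HOMO of partner B to the LUMO of partner A at B3LYP-D3(BJ)/def2-SVP, 7.6 eV. For charges and for how far each bond has come, we need one more convention: by bond order is meant the Wiberg bond order in the IAO basis, by charge the IAO charge, at B3LYP-D3(BJ)/def2-SVP. Partner A has given up 0.14 e of charge at the transition state, and partner B has taken up 0.14 e of charge at the transition state. N8 carries a charge of -0.39 e on N8 at the reactant end of the path and a charge of -0.52 e on N8 at the transition state. C3 carries a charge of 0.00 e on C3 at the reactant end of the path and a charge of -0.17 e on C3 at the transition state.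

Finally, go through the four bonds one by one. C7-C3 has covered 37% of the way to its product bond order, and C3-C9 has covered 69% of the way to its product bond order. H6-N6 has covered 25% of the way to its product bond order, and N8-H6 has covered 22% of the way to its product bond order. The four forming and breaking bonds have made 38% of their change in bond order on average. As for where the saddle point stands on the path, the blind forecast that the transition state would be central does not hold: the saddle point is early.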